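`FC(F)(F)/[CH:3]=[CH:4]/[CH:9]=[CH2:7].O=C[CH:1]=[CH2:5]>>O=C[C@@H:1]1[CH2:7][CH:9]=[CH:4][C@@H:3](C(F)(F)F)[CH2:5]1`

`CS(=O)(=O)/[CH:3]=[CH:4]/[CH:9]=[CH2:7].O=C[CH:1]=[CH2:5]>>CS(=O)(=O)[C@H:3]1[CH:4]=[CH:9][CH2:7][C@H:1](C=O)[CH2:5]1`

Read from left to right, both reactions drawn here are of one class: each is a Diels-Alder reaction.

The trifluoromethyl member and the methylsulfonyl member differ in one group: C3 of the diene bears a trifluoromethyl group in the trifluoromethyl member and a methylsulfonyl group, attached through sulfur, in the methylsulfonyl member. Apart from that group, each diene is an open chain of four carbons, running C7, C9, C4, C3, with C7 as its methylene end. Its double bonds are C7-C9 and C4-C3, joined by the single bond C9-C4. The dienophile is the same aldehyde in both members, with the double bond C1-C5 and the formyl group on C1. In both reactions two bonds form, C7-C1 and C3-C5, and no bond is drawn as breaking. C7-C9, C4-C3 and C1-C5 drop to single bonds, and C9-C4 rises to a double bond. The varied group therefore stands directly on C3, an atom at which a new bond forms. Each product holds a ring of six carbon atoms, C1, C7, C9, C4, C3 and C5, with its double bond at C9-C4. The formyl group stands on C1 and the varied group on C3, with C5 between these two atoms.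

A barrier means, for both members, the height above the separated molecules; at 1.0 kcal/mol or less a gap counts as too close to call; the geometries come from the gas phase for both media; every barrier below is an electronic energy at B3LYP-D3(BJ)/def2-SVP.

The barriers in the gas phase are 10.5 kcal/mol for the trifluoromethyl member and 8.1 kcal/mol for the methylsulfonyl member; between the two lies a gap of 2.4 kcal/mol, the methylsulfonyl member being the lower.

For the trifluoromethyl member the barrier in a conductor-like polarizable continuum model of toluene is 11.2 kcal/mol, for the methylsulfonyl member it is 9.0 kcal/mol, a gap of 2.2 kcal/mol with the methylsulfonyl member as the lower.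

Between the gas phase and the conductor-like model of toluene the two barriers move by +0.7 kcal/mol (the trifluoromethyl member) and +0.9 kcal/mol (the methylsulfonyl member); taken as the methylsulfonyl member's barrier less the trifluoromethyl member's, the gap is -2.4 kcal/mol in the gas phase and -2.2 kcal/mol in the conductor-like model of toluene, a move of 0.2 kcal/mol.

With 3,493 pairs of 3,736 reactions of this class counted, 0.4 kcal/mol is the median size of a barrier's move and 0.2 kcal/mol that of a gap's; eight of ten gaps move by 0.5 kcal/mol or less; where the gap is called in the gas phase, in 2,041 pairs, the order holds in the conductor-like model of toluene in 1,891, turns in none and is too close to call in 150; the count takes in this pair too.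

Turning to a further pair of the class, the gap in the conductor-like model of toluene is estimated as the gap in the gas phase, plus or minus 0.5 kcal/mol in eight cases of ten; the barriers themselves move at least twice as far: 0.4 kcal/mol in the median against 0.2 kcal/mol; none of these numbers says how accurate the continuum model is.

The gap of this pair moves by 0.2 kcal/mol, which lies within the 0.5 kcal/mol that covers eight cases of ten; the order of the two holds, with the methylsulfonyl member the lower in the gas phase as in the conductor-like model of toluene.

How often such an estimate holds was counted on some computed cases of the class; for further cases it may hold less often.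

Outside that comparison, on the same geometries, the more reliable ωB97M-V/def2-TZVP gives gas-phase barriers of 18.1 kcal/mol for the trifluoromethyl member and 17.0 kcal/mol for the methylsulfonyl member. In toluene, by the same solvent shifts as above, they become 18.8 kcal/mol for the trifluoromethyl member and 17.9 kcal/mol for the methylsulfonyl member, so there the two barriers are too close to rank.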